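`C[C@H:8]1[CH:2]=[C:4](c2c(F)c(F)c(F)c(F)c2F)[O:7]1`

Which bonds have to be made and broken among O7, C8, C2 and C4 in `C[C@H:8]1[CH:2]=[C:4](c2c(F)c(F)c(F)c(F)c2F)[O:7]1>>C/[CH:8]=[CH:2]/[C:4](c1c(F)c(F)c(F)c(F)c1F)=[O:7]`? The step drawn here, read from left to right, is a four-electron ring opening of a 2H-oxete. On the left stands a single molecule built around a four-membered ring of O7, C8, C2 and C4, with one double bond in the ring, between C2 and C4. O7 is the ring oxygen and carries single bonds to C4 and C8 and nothing else. C8 is a saturated carbon bearing a methyl group, one hydrogen, O7 and C2, and the drawing fixes its configuration. C2 bears one hydrogen and is bonded to C8 and C4. C4 bears the pentafluorophenyl group, a benzene ring with a fluorine on each of its five remaining ring carbons. No atom comes in from outside and none leaves, so the two sides are isomers. One bond is cut: O7-C8 breaks, and the ring opens. No new bond forms between atoms that were unbonded, as the other three changes all sit on pairs already joined. O7-C4 rises to a double bond, C2-C8 rises to a double bond, and C4-C2 drops to a single bond. The methyl group and the pentafluorophenyl group keep their places on C8 and C4. The product is an open-chain ketone whose carbonyl carbon C4 bears the pentafluorophenyl group. C8 now has no stereocentre to its name, and the new alkene is drawn trans, with the methyl group on C8 across from C4 on C2. Counted from the reactant at its lowest located minimum: electronic energies, gas phase, geometries from B3LYP-D3(BJ)/def2-SVP throughout. This step's barrier reads 24.0 kcal/mol at B3LYP/def2-SVP and 23.5 kcal/mol at B3LYP-D3(BJ)/def2-SVP, a move by -0.5 kcal/mol. Eight of ten of the 206 steps of its class computed alike show a move between -0.9 kcal/mol and 0.0 kcal/mol, with a median of -0.5 kcal/mol: this step lies inside that span. Between B3LYP/def2-SVP and B3LYP-D3(BJ)/def2-SVP the class's median move is small, -0.5 kcal/mol: on a next step of this class computed alike it is the allowance that counts: 0.5 kcal/mol around the barrier at B3LYP/def2-SVP with the median added, as in eight of ten or more of these steps. For this step the sum is 23.5 kcal/mol and the barrier at B3LYP-D3(BJ)/def2-SVP 23.5 kcal/mol: 0.0 kcal/mol apart, within the allowance.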